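`C/[CH:7]=[CH:3]/C.C[NH:9][CH:2]=O`

The bonds to be made are C2-C7 and N9-C3. The bond to be broken is N9-C2, and the drawn reaction is `C/[CH:7]=[CH:3]/C.C[NH:9][CH:2]=O>>C[C@H:7]([CH:2]=O)[C@H:3](C)[NH:9]C`. The steps classed with this one are steps that start from two molecules, taken from a public data set and computed anew; they share one pattern of bonds with it: a carbon-carbon bond forms, a carbon-nitrogen bond forms, a carbon-nitrogen bond breaks and a carbon-carbon double bond becomes a single bond. The class takes in which changing bonds share an atom and leaves out all else in a structure; in size the members go up to 10 non-hydrogen atoms. One partner is an alkene of four carbons: C7 and C3 are joined by the double bond, drawn trans, and each bears one methyl group and one hydrogen. The other partner is methylformamide: C2 carries a hydrogen and a doubly bonded oxygen and is joined to N9, which carries a methyl group and a hydrogen. C2-C7 forms, joining the carbonyl carbon to one alkene carbon, and N9-C3 forms, joining the nitrogen to the other alkene carbon. N9-C2, the amide bond, breaks, and C7-C3 drops to a single bond. At the saddle point C2, C7, C3 and N9 form a ring of four atoms. The product is an open chain holding an aldehyde and a secondary amine: C7 now bears the formyl carbon C2, C3 bears the methylamino nitrogen N9, and each of these two carbons is a stereocentre as drawn. Gas phase, electronic energies, barriers from the separated molecules; the geometries come from B3LYP-D3(BJ)/def2-SVP. 54.3 kcal/mol at B3LYP-D3(BJ)/def2-SVP, 58.1 kcal/mol at ωB97M-V/def2-TZVP: this step's barrier moves by +3.8 kcal/mol between the two. In its class, 217 steps computed alike, the same change comes to +3.7 kcal/mol in the median and to between +2.1 kcal/mol and +5.5 kcal/mol in eight of ten: this step lies inside that span. What carries over to a next step computed alike is the barrier at B3LYP-D3(BJ)/def2-SVP plus the class's median, with an allowance of 1.8 kcal/mol, as an estimate of the barrier at ωB97M-V/def2-TZVP: eight of ten or more of the counted steps lay inside. Taken as it is, this step's barrier at B3LYP-D3(BJ)/def2-SVP misses the one at ωB97M-V/def2-TZVP by 3.8 kcal/mol; adding the median gives 58.0 kcal/mol and leaves 0.1 kcal/mol: within the allowance. This step is itself among the 217 steps counted.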